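The forecaster thought first of a ring closure when it saw `C[C:9](=[O:8])[N:1]=[C:2](O)O` beside `C[C:9]1=[N:1][C:2](O)(O)[O:8]1`. Let us put the atoms on the whiteboard. The acetyl oxygen O8 sits on C9, C9 is joined to N1, and N1 is doubly bonded to C2, which carries two hydroxyl groups. In the product C2-O8 forms, so a ring of four atoms closes: C2, N1, C9 and O8. As drawn, C9-O8 drops to a single bond, C9-N1 rises to a double bond, and C2-N1 drops to a single bond. The methyl group stays on C9 throughout.

The forecaster reasoned that closing four atoms into a ring would be intrinsically costly. It reasoned that the two end atoms would have to twist until their orbitals overlap across the ring, and that the conjugation of the open chain would be given up. The two hydroxyl groups were expected to make C2 somewhat receptive to the oxygen, but the forecaster judged that this help would be slight. From there it guessed a barrier of the size it thought usual for closures of this kind. The forecaster argued that the product would be poorer in conjugation than the open form, so the step should cost energy. It inferred that the saddle point should then look like the ring, with the new bond already inside contact distance but still stretched beyond a normal single bond.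

Now we turn to the calculation, geometry first. The path has a single stage. For the new bond the calculation gives C2-O8 measuring 1.76 Å at the transition state, and then C2-O8 measuring 1.60 Å at the product end of the path. Before we go on, a word on terms: by bond order is meant the Wiberg bond order in the IAO basis, by charge the IAO charge, at B3LYP-D3(BJ)/def2-SVP. Around the ring the calculation gives a C2-O8 bond order of 0.50 at the transition state and a C2-N1 bond order of 1.02. The other two edges show a C9-N1 bond order of 1.55 and a C9-O8 bond order of 1.24. On the progress of the closure, C2-O8 stands at 74% of its change in bond order. At the two ends of the new bond the calculation puts a charge of 0.65 e on C2 and a charge of -0.49 e on O8.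

How high is the climb? One convention before the energies: unless something else is named, an energy here is an electronic energy at ωB97M-V/def2-TZVP on geometries from B3LYP-D3(BJ)/def2-SVP in the gas phase, and a barrier is counted from the minimum at the reactant end of the path. The calculation gives a barrier of 36.8 kcal/mol in electronic energy above the minimum at the reactant end of the path at ωB97M-V/def2-TZVP//B3LYP-D3(BJ)/def2-SVP in the gas phase. For the whole step it gives a reaction energy of 35.4 kcal/mol in electronic energy between the minima at the two ends of the path at ωB97M-V/def2-TZVP//B3LYP-D3(BJ)/def2-SVP in the gas phase.

We can now go through the guesses one at a time. On the height, the blind forecast of 42.0 kcal/mol for the barrier in electronic energy above the minimum at the reactant end of the path at ωB97M-V/def2-TZVP//B3LYP-D3(BJ)/def2-SVP in the gas phase came out 5.2 kcal/mol too high. On the new bond, the blind forecast of 1.90 Å for C2-O8 at the transition state came out 0.14 Å too long, which counts as a hit. On the place of the saddle point along the path, the blind forecast that the transition state would be late holds: this is a late transition state.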